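For the step `[H]/[N:4]=[C:1](\O)[CH2:5][N:3]=O>>O=[N:3][NH:4][C:1](O)=[CH2:5]`, how high is the barrier, how far is it corrected, and what margin belongs to a further step of its class?

At the saddle point the bonds change in a ring of four reacting atoms: N3, N4, C1 and C5. This step is classed by the bonds that change in it: a nitrogen-nitrogen bond forms, a carbon-nitrogen bond breaks, a carbon-carbon single bond becomes a double bond and a carbon-nitrogen double bond becomes a single bond; the other members are steps that start from one molecule, taken from a public data set and computed anew, that share this pattern. Membership goes by the changing bonds and by which of them share an atom, not by what else the molecule bears; the largest member has 9 non-hydrogen atoms.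

Reactant and product are neutral isomers. The reactant is an open chain in which C1 bears a hydroxyl group and stands between N4 and C5. N4 is joined to C1 by a double bond and carries one hydrogen. C5 is a methylene carbon, joined to C1 and to N3 by single bonds. N3 is the nitrogen of a nitroso group and is double-bonded to its oxygen. Between N3 and N4 the reactant has no bond: C5 and C1 separate them along the chain. In this step C5-N3 breaks and N4-N3 forms, and the nitroso group passes from carbon to nitrogen. In the same step C1-C5 rises to a double bond and N4-C1 drops to a single bond. The product is an enol: C5 is now a terminal methylene end, and N4 bears its hydrogen and the nitroso group.

One level throughout, B3LYP-D3(BJ)/def2-SVP, gas phase, geometries and harmonic frequencies included; in this class one molecule passes through the saddle point; each barrier is taken from the minimum at the reactant end of the path. To the electronic barrier is added the change in zero-point energy, the energy that a molecule's vibrations keep even at absolute zero. This step's barrier goes from 32.0 kcal/mol in electronic energy to 30.2 kcal/mol with zero-point energy: by -1.8 kcal/mol. Four in five of 56 counted steps of the class show a correction from -2.8 kcal/mol to -1.5 kcal/mol, median -2.1 kcal/mol; this step's correction lies inside that range. The rule to carry over: electronic barrier less 2.1 kcal/mol gives the barrier with zero-point energy, within 0.7 kcal/mol for at least four in five counted steps. Here: 29.9 kcal/mol with the median correction, 30.2 kcal/mol by the calculation: 0.3 kcal/mol apart, inside the margin.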